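I start from the drawing: `C[C:6]1=[CH:11][CH2:9][CH2:13][CH:5]=[C:4]1F.O=C1OC(=O)[CH:3]=[CH:12]1>>C[c:6]1[cH:11][cH:9][cH:13][cH:5][c:4]1F.O=C1OC(=O)[CH2:3][CH2:12]1`. H9-C12 and H13-C3 have to form. H9-C9 and C13-H13 have to break. C12-C3 drops to a single bond. The step drawn here, read from left to right, is a transfer of two hydrogens from a dihydroarene to an alkene, drawn as one step. Partner A is `C[C:6]1=[CH:11][CH2:9][CH2:13][CH:5]=[C:4]1F`, which bears H13, C4, C5, C6, H9, C9, C11 and C13, and partner B is `O=C1[CH:12]=[CH:3]C(=O)O1`, which bears C3 and C12.

Now the surroundings. Partner A is a six-membered ring. C9 and C13 are neighbours in it, and each carries a hydrogen that has to leave. C6 bears the methyl group. C4 bears the fluorine. Partner B is a five-membered ring with one oxygen and two carbonyl groups. C3 and C12 are the carbons of its double bond, and each sits next to a carbonyl carbon. H9 travels from C9 to C12. H13 travels from C13 to C3.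

What do I have to settle? Do the two hydrogens travel at one time, or one after the other? Which partner gives electrons? What does it cost to bend each partner into shape? How high is the climb?

I begin with the path. In the calculation, the path runs in one stage. The saddle point carries a single imaginary frequency of 1372i cm-1. The transition state has lengths of 1.52 Å for H9-C12 and 1.45 Å for H13-C3 and 1.28 Å for H9-C9 and 1.32 Å for C13-H13 at the transition state. The two bonds that break start from an H9-C9 distance of 1.10 Å at the reactant end of the path and a C13-H13 distance of 1.11 Å. The two bonds that form end at an H9-C12 distance of 1.10 Å at the product end of the path and an H13-C3 distance of 1.10 Å.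

I want a second measure now. By bond order is meant the Wiberg bond order in the IAO basis, by charge the IAO charge, at B3LYP-D3(BJ)/def2-SVP. How far has each bond come? H9-C12 has covered 35% of the way to its product bond order at the transition state, and H13-C3 has covered 40% of the way to its product bond order. On the breaking side, H9-C9 has covered 40% of the way to its product bond order, and C13-H13 has covered 44% of the way to its product bond order. On average the four forming and breaking bonds stand at 40% of their change in bond order. The transition state is early.

Do the hydrogens travel as a pair? Along the path H13-C3 and H9-C12 change together, and along the path C13-H13 and H9-C9 change together. The step has a synchronicity of 0.96 at the transition state.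

What of the carbon skeleton of partner A? It shows a C9-C13 bond order of 1.13 at the transition state, a C9-C11 bond order of 1.14 and a C13-C5 bond order of 1.16.

Which partner gives electrons? Partner A has given up 0.29 e of charge at the transition state, and partner B has taken up 0.29 e of charge at the transition state. Where does that charge land? I compare the two carbons of the double bond. I find C12 with a charge of -0.16 e at the reactant end of the path and then C12 with a charge of -0.27 e at the transition state. Its neighbour shows C3 with a charge of -0.16 e at the reactant end of the path and then C3 with a charge of -0.26 e at the transition state. And the orbitals? The gap from the HOMO of partner B to the LUMO of partner A at B3LYP-D3(BJ)/def2-SVP, 7.5 eV, is larger than the gap from the HOMO of partner A to the LUMO of partner B at B3LYP-D3(BJ)/def2-SVP, 2.5 eV.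

Now the energies. Energies are given in free energy (harmonic, 1 M) at ωB97M-V/def2-TZVP//B3LYP-D3(BJ)/def2-SVP in the gas phase and a barrier is counted from the separated molecules, unless something else is named. How high is the climb? The calculation gives a barrier of 34.3 kcal/mol in free energy (harmonic, 1 M) above the separated molecules at ωB97M-V/def2-TZVP//B3LYP-D3(BJ)/def2-SVP in the gas phase.

What does the bending cost? In the computed breakdown, the 33.2 kcal/mol of electronic energy to distort partner A, the 11.3 kcal/mol of electronic energy to distort partner B and the electronic interaction energy of -28.2 kcal/mol between them add up to the barrier of 16.3 kcal/mol in electronic energy above the separated molecules at B3LYP-D3(BJ)/def2-SVP in the gas phase.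

Where does the step end? It closes with a -38.7 kcal/mol reaction energy in free energy (harmonic, 1 M) between the separate, relaxed molecules of the two sides at ωB97M-V/def2-TZVP//B3LYP-D3(BJ)/def2-SVP in the gas phase.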